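In `COC(=O)[C:5]#[N+:2][S-:4].C[C:9](C)=[CH:7]OC(F)(F)F>>COC(=O)[C:5]1=[N:2][S:4][C:9](C)(C)[C@H:7]1OC(F)(F)F`, the groups at the reacting atoms can be read straight off the drawing: a methyl ester group on C5, two methyl groups on C9, and a hydrogen with a trifluoromethoxy group on C7. As drawn, from left to right, this step is a 1,3-dipolar cycloaddition of a nitrile sulfide to an alkene.

The nitrile sulfide `COC(=O)[C:5]#[N+:2][S-:4]` is an open chain of three reacting atoms: C5, N2 and S4. C5 is joined to N2 by a triple bond and carries the ester through its carbonyl carbon. N2 bears a formal positive charge and has no substituent beyond C5 and S4. S4 stands at the end of the chain with a formal negative charge.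

The alkene `C[C:9](C)=[CH:7]OC(F)(F)F` has its double bond between C7 and C9. C9 has no hydrogen on it, only its two methyl groups. C7 is bonded to one hydrogen and to the oxygen of the trifluoromethoxy group, and that oxygen links it to a carbon bearing three fluorines.

Each end of the chain meets one end of the double bond. C5 pairs with C7, and the new bond C5-C7 forms. S4 pairs with C9, and the new bond S4-C9 forms. Two bonds form, and none breaks. C7-C9 drops to a single bond. C5-N2, a triple bond as drawn on the left, is a double bond as drawn on the right, and the formal charges on N2 and S4 are gone from the drawing.

The product `COC(=O)[C:5]1=[N:2][S:4][C:9](C)(C)[C@H:7]1OC(F)(F)F` has a new five-membered ring of C5, N2, S4, C9 and C7, with nitrogen and sulfur side by side. C5 holds the ester, C9 now bears sulfur beside its two methyl groups, and C7 is drawn as a stereocentre with its hydrogen and trifluoromethoxy group.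

On geometries from B3LYP-D3(BJ)/def2-SVP throughout: electronic energies in the gas phase, with barriers from the separated molecules. Between M06-2X/def2-TZVP and ωB97M-V/def2-TZVP this step's barrier moves by -1.9 kcal/mol: from 11.9 kcal/mol to 10.0 kcal/mol. Eight of ten of the 453 steps of its class computed alike show a move between -2.0 kcal/mol and -0.9 kcal/mol, with a median of -1.4 kcal/mol: this step lies inside that span. In eight of ten or more of these steps the class's median, added to the barrier at M06-2X/def2-TZVP, gave the barrier at ωB97M-V/def2-TZVP to within 0.6 kcal/mol: on a next step of the class computed alike allow for that much. On this step itself 11.9 kcal/mol with the median added gives 10.5 kcal/mol, 0.5 kcal/mol from the 10.0 kcal/mol at ωB97M-V/def2-TZVP: within that allowance.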